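`C/[N:1]=[N+:9](\C)[N-:3]C(=O)C(F)(F)F.C/[CH:6]=[CH:8]\C`

Read from the structures as drawn, methyl groups sit on N1 and N9, a trifluoroacetyl group sits on N3, and one methyl group sits on each of C6 and C8, in the reaction `C/[N:1]=[N+:9](\C)[N-:3]C(=O)C(F)(F)F.C/[CH:6]=[CH:8]\C>>C[N:1]1[N:9](C)[N:3](C(=O)C(F)(F)F)[C@H:8](C)[C@@H:6]1C`. The step drawn here, read from left to right, is a 1,3-dipolar cycloaddition of an azimine to an alkene. The azimine `C/[N:1]=[N+:9](\C)[N-:3]C(=O)C(F)(F)F` is an open chain of three nitrogen atoms running N1, N9, N3. N1 is drawn with a double bond to N9, and the methyl groups on these two atoms stand cis across that double bond. N9, the middle nitrogen, carries a formal positive charge. N3 carries a formal negative charge and is bonded to the carbonyl carbon of the acyl group, whose other neighbour is a trifluoromethyl group. The alkene `C/[CH:6]=[CH:8]\C` is a chain of four carbons with its double bond between the two inner ones, C6 and C8. Each of these bears one hydrogen and one methyl group, and the two methyl groups stand cis across the double bond as drawn. Two new bonds link the molecules: N1-C6 forms at one end of the nitrogen chain, and N3-C8 forms at the other. In the same step, N1-N9 drops to a single bond, and C6-C8 drops to a single bond. At the saddle point the reacting atoms form a ring of five atoms, N1, N9, N3, C8 and C6, and the transition state is endo. New in the product `C[C@@H:8]1[C@H:6](C)[N:1](C)[N:9](C)[N:3]1C(=O)C(F)(F)F` is a saturated ring of three nitrogens and two carbons, with no formal charge on N9 or N3. C6 and C8, each with its hydrogen and methyl group, are now drawn as stereocentres. The geometries come from B3LYP-D3(BJ)/def2-SVP; the barriers, electronic energies in the gas phase, count from the separated molecules. Between M06-2X/def2-TZVP and ωB97M-V/def2-TZVP this step's barrier moves by -1.3 kcal/mol: from 14.7 kcal/mol to 13.4 kcal/mol. Over 154 steps of the class, computed alike, that change has a median of -0.6 kcal/mol; its middle eight tenths run from -1.4 kcal/mol to +0.2 kcal/mol: this step lies inside that span. A next step of this class computed alike: its barrier at M06-2X/def2-TZVP plus the class's median, give or take 0.8 kcal/mol, is what to expect at ωB97M-V/def2-TZVP: it held in eight of ten or more of these steps. This step's own sum, 14.1 kcal/mol, misses its barrier at ωB97M-V/def2-TZVP by 0.7 kcal/mol: within the allowance.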